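A benzyl group, two methyl groups and a carbonyl oxygen sit on or next to the reacting atoms of this step, drawn with its labels as `C[C:7]1=[C:8](C)[C@@H:5](Cc2ccccc2)[C:6]1=O>>C[C:7](/[C:8](C)=[CH:5]\Cc1ccccc1)=[C:6]=O`. The reactant has a four-membered ring. On the left, C6 is the carbonyl carbon, C7 and C8 each carry a methyl group and share the ring double bond, and C5 carries the benzyl group and a hydrogen. C5 is bonded to both C6 and C8. The bond drawn as breaking is C6-C5. On the right, C6 is bonded only to oxygen and C7, and C5 keeps its hydrogen and its benzyl group. As drawn, C6-C7 rises to a double bond, C8-C5 rises to a double bond, and C7-C8 drops to a single bond.

As drawn, from left to right, this step is an electrocyclic ring opening of a cyclobutenone to a vinylketene.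

From these structures one would expect the carbonyl group beside C6-C5 to accept electron density from that bond and to ease its cleavage. The forecaster reasoned that the ketene would be a high-energy group and that this would keep the barrier up. The forecaster concluded that the step would be close to thermoneutral and that the transition state should therefore be central. The forecaster reasoned that the electronic reorganization would be tied to the cleavage of C6-C5 and that the path would run in a single stage.

The calculation can now be followed along the path from the reactant end. Barriers are counted from the minimum at the reactant end of the path; unless something else is named they are given in electronic energy, in the gas phase, at B3LYP-D3(BJ)/def2-SVP. The bond orders are of Wiberg's kind, in the IAO basis.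

The bond to watch is C6-C5: at 5% of the stretch of the path in which the bonds change the electronic energy at B3LYP-D3(BJ)/def2-SVP in the gas phase is 12.4 kcal/mol above the minimum at the reactant end of the path, with C6-C5 at 1.67 Å (bond order 0.84).

How high does the path climb? At the saddle point the calculation has a 30.8 kcal/mol barrier in electronic energy above the minimum at the reactant end of the path at B3LYP-D3(BJ)/def2-SVP in the gas phase. Beside it stands a 33.9 kcal/mol barrier in electronic energy above the minimum at the reactant end of the path at ωB97M-V/def2-TZVP//B3LYP-D3(BJ)/def2-SVP in the gas phase. The blind forecast of 28.0 kcal/mol for the barrier in electronic energy above the minimum at the reactant end of the path at B3LYP-D3(BJ)/def2-SVP in the gas phase was 2.8 kcal/mol too low.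

Where on the stretch does the transition state lie? The transition state comes at 52% of the stretch of the path in which the bonds change. The breaking bond has its own mark: C6-C5 reaches half of its change at 45% of that stretch. The blind forecast that the transition state would be central does not hold: judged by how far the bond changes have come, the transition state is late. As for the course of the path, the forecast that the path would run in one stage holds: the path has a single stage.

Back at C6-C5, at 99% of the stretch of the path in which the bonds change the electronic energy at B3LYP-D3(BJ)/def2-SVP in the gas phase is 18.1 kcal/mol above the minimum at the reactant end of the path, with C6-C5 at 2.60 Å (bond order 0.09). The point at 99% of that stretch is not the path's end: its energy stands 11.1 kcal/mol above the minimum at the product end of the path. The calculation gives a reaction energy in electronic energy between the minima at the two ends of the path at B3LYP-D3(BJ)/def2-SVP in the gas phase that comes to 7.0 kcal/mol. At this level and between these minima, the step is more uphill than the forecaster's guess of close to thermoneutral.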